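In `COc1c(O)c2c(=O)cc(-c3csc4ccccc34)o[c:9]2[cH:10][c:2]1[O:1][CH2:4][CH:6]=[CH2:8]>>COC1=C(O)c2c(=O)cc(-c3csc4ccccc34)o[c:9]2[C@@H:10]([CH2:8][CH:6]=[CH2:4])[C:2]1=[O:1]`, C8-C10 has to form and C4-O1 has to break. That is one new carbon-carbon bond and one lost carbon-oxygen bond, and the rest of the drawing shifts around them. In the reactant, O1 is bonded to the ring carbon C2 and carries the allyl chain, with C4 on the oxygen, C6 in the middle and C8 as the far alkene carbon. C10 is the ring carbon next to C2 and bears a hydrogen. Its other ring neighbour is C9, which carries the oxygen of the fused second ring. On the other side of C2 stands the carbon with the methoxy group, and next to that the carbon with the hydroxyl group.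

In the product, C10 is a saturated carbon holding its hydrogen and the chain through C8, and O1 is a carbonyl oxygen on C2. The chain is now attached at the opposite carbon, with the alkene between C6 and C4. So O1-C2 turns into a double bond, C6-C4 turns into a double bond, and C8-C6, C2-C10 and C10-C9 each drop to a single bond. This is the Claisen rearrangement of an allyl aryl ether.

How far apart are the atoms of the two key bonds at the saddle point, and what bond order does each carry there? For scale, the calculation gives C4-O1 at 1.44 Å in the path's first minimum, and it has C8-C10 at 1.56 Å at the product end of the path. The saddle point shows 2.18 Å for C8-C10 and 2.03 Å for C4-O1 in the transition structure. The bond orders are Wiberg's, computed with GFN2-xTB. The two key bonds carry a bond order of 0.34 for C8-C10 at the transition state and a bond order of 0.34 for C4-O1. On the ring side, the structure has a bond order of 1.42 for O1-C2, a bond order of 1.19 for C2-C10 and a bond order of 1.23 for C10-C9. The chain carries a bond order of 1.46 for C6-C4 and a bond order of 1.48 for C8-C6.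

What does the step cost, and how do the two sides compare in energy? The scale is gas-phase electronic energy, from the reactant-side minimum, except where stated. The source of both geometries and energies is OrbMol v2, a neural network potential. The step costs a 35.0 kcal/mol barrier. It closes with a reaction energy of 4.3 kcal/mol from one end of the path to the other. The path was followed from a single initial conformer. The potential was fitted to ωB97M-V with def2-TZVPD. A correction fitted to DFT on similar steps lowered the energy of the saddle point by three tenths of a kcal/mol.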